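The bonds to be made and broken can be read from the drawing: `c1ccc([C:1]#[N+:2][CH2-:7])cc1.FC(F)C[C:4]#[CH:9]>>FC(F)C[C:4]1=[CH:9][CH2:7][N:2]=[C:1]1c1ccccc1`. The step drawn here, read from left to right, is a 1,3-dipolar cycloaddition of a nitrile ylide to an alkyne. Two bonds have to be made, C1-C4 and C7-C9, and no bond is drawn as breaking outright. Every atom of the two starting molecules turns up in the product, with nothing split off.

On the left stand two molecules. One of them, `[CH2-:7][N+:2]#[C:1]c1ccccc1`, is the nitrile ylide: C1 carries a phenyl ring and is triple-bonded to N2, which has a formal positive charge, and N2 is bonded to C7, a methylene carbon with a formal negative charge. Its partner, `[CH:9]#[C:4]CC(F)F`, is a terminal alkyne: C9 carries one hydrogen, and C4 carries a methylene group attached to a carbon that holds two fluorine atoms and one hydrogen.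

On the right stands one molecule, `FC(F)C[C:4]1=[CH:9][CH2:7][N:2]=[C:1]1c1ccccc1`, with no formal charges and a five-membered ring made up of C1, C4, C9, C7 and N2. The new C1-C4 bond joins the phenyl-bearing carbon of the ylide to the substituted alkyne carbon. The new C7-C9 bond joins the methylene carbon of the ylide to the alkyne carbon that bears hydrogen. The triple bond C4-C9 is drawn as a double bond in the ring, and the triple bond from C1 to N2 is drawn as a carbon-nitrogen double bond. These two ring double bonds lie on either side of the new C1-C4 bond. In the ring, C1, C4 and C9 each have three neighbours, C7 has four and N2 has two.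

Reaction energies are differences between the separate, relaxed molecules of the two sides; electronic energies in the gas phase are used throughout; both levels are run on one set of geometries, from B3LYP-D3(BJ)/def2-SVP. This step's reaction energy is -92.6 kcal/mol at B3LYP-D3(BJ)/def2-SVP and -86.3 kcal/mol at B3LYP-D3(BJ)/def2-TZVP; that is a shift of +6.3 kcal/mol. In this class, with 296 steps counted, the shift has its median at +5.6 kcal/mol; +5.1 kcal/mol to +6.4 kcal/mol holds eight of ten; this step, one of those counted, lies inside that span. As to a further step of the class, the reaction energy at B3LYP-D3(BJ)/def2-TZVP is estimated as the one at B3LYP-D3(BJ)/def2-SVP plus 5.6 kcal/mol, with a margin of 0.8 kcal/mol, that span's farthest reach from its median; it is the shift's spread that the margin measures: how near either level comes to the true value is another matter. Applied to this step, the rule turns -92.6 kcal/mol into -87.0 kcal/mol (plus 5.6 kcal/mol), against -86.3 kcal/mol at B3LYP-D3(BJ)/def2-TZVP; the two values lie 0.7 kcal/mol apart, inside the margin. On the same geometries the more reliable ωB97M-V/def2-TZVP gives this step a reaction energy of -95.4 kcal/mol.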